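`N#C[C:8]#[N+:3][O-:2].CC(C)/[CH:6]=[CH:7]/[N+](=O)[O-]>>CC(C)[C@H:6]1[C:8](C#N)=[N:3][O:2][C@@H:7]1[N+](=O)[O-]`

`N#C[C:8]#[N+:3][O-:2].CO/[CH:6]=[CH:7]/[N+](=O)[O-]>>CO[C@@H:6]1[C:8](C#N)=[N:3][O:2][C@H:7]1[N+](=O)[O-]`

One class holds both reactions shown: taken from left to right as drawn, either one is a 1,3-dipolar cycloaddition of a nitrile oxide to an alkene.

The isopropyl member and the methoxy member share one left-hand molecule, the nitrile oxide: a cyano group on C8, then C8 joined to N3 and N3 to O2, with a positive charge drawn on N3 and a negative charge on O2. Beside it in each reaction stands an alkene, with a double bond between C6 and C7 and a nitro group on C7. The right-hand side of each reaction is one molecule, a five-membered ring running C6, C8, N3, O2, C7, and the charges drawn on N3 and O2 are gone. That ring has two bonds the left-hand side lacks: C8-C6 and O2-C7. No bond is gone altogether. C6-C7 drops to a single bond, and C8-N3, drawn triple on the left, is drawn double on the right. The one group changed is the one on C6: isopropyl, attached through carbon, in the isopropyl member, and methoxy, attached through oxygen, in the methoxy member. On the left-hand side it sits directly on C6, an atom whose bonds change, and next to C7. On the right-hand side it sits on that same atom, now a ring carbon bonded to C8 and C7.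

A difference of 1.0 kcal/mol or less is too close to call; above that, the lower reaction energy is the more negative or less positive one; for both members the reaction energy is taken between the separate, relaxed molecules of the two sides, right-hand side less left-hand side; in the solvent model no structure is relaxed again: reactants and products stand as optimised in the gas phase; the reaction energies compared are electronic ones, from the single level B3LYP-D3(BJ)/def2-SVP.

Taken in the gas phase, the reaction energy is -40.3 kcal/mol in the isopropyl member's case and -30.3 kcal/mol in the methoxy member's; the isopropyl member's reaction energy is the lower of the two, by 10.0 kcal/mol.

The reaction energies in a conductor-like polarizable continuum model of toluene are -40.9 kcal/mol (the isopropyl member) and -29.8 kcal/mol (the methoxy member); the isopropyl member's reaction energy is the lower of the two, by 11.1 kcal/mol.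

On paper, the methoxy member's reaction forwards and the isopropyl member's backwards add up to an exchange, whose energy is the methoxy member's reaction energy less the isopropyl member's.

Putting the conductor-like model of toluene in place of the gas phase shifts the isopropyl member's reaction energy by -0.6 kcal/mol and the methoxy member's by +0.5 kcal/mol; the difference between the two changes by 1.1 kcal/mol, from +10.0 kcal/mol to +11.1 kcal/mol.

For this class the count runs over 865 pairs, which draw on 961 reactions: a pair's difference changes by a median of 0.3 kcal/mol, against 0.4 kcal/mol for a reaction energy alone, both as sizes; in eight pairs out of ten the change is 0.7 kcal/mol or less; ranking is possible in the gas phase for 624 pairs: in the conductor-like model of toluene the ranking comes out the same in 589, opposite in none, too close to call in 35; that count includes this pair.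

Looking ahead to the next pair of this class, take the difference in the conductor-like model of toluene to be its value in the gas phase: within 0.7 kcal/mol of that value eight times out of ten; the lower member stays the lower in 589 of 624 pairs that can be ranked; one reaction energy alone shifts by 0.4 kcal/mol in the median, more than the 0.3 kcal/mol of a difference but short of double; agreement between the two settings is counted; the accuracy of the continuum model is a separate matter.

In this pair the difference changes by 1.1 kcal/mol, outside the rule's 0.7 kcal/mol; in the gas phase as in the conductor-like model of toluene, the lower reaction energy belongs to the isopropyl member.

How often such an estimate holds was counted on some computed cases of the class; for further cases it may hold less often.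

B3LYP-D3(BJ)/def2-SVP puts the gas-phase reaction energies too high: on the same geometries ωB97M-V/def2-TZVP gives -51.1 kcal/mol for the isopropyl member and -42.0 kcal/mol for the methoxy member.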